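Which groups sit on or next to the reacting atoms in `C[CH:2]=[C:9]=O.FC(F)(F)[CH:4]=[O:5]>>C[C@H:2]1[C:9](=O)[O:5][C@H:4]1C(F)(F)F`? In the ketene, C2 bears a methyl group and one hydrogen. C9 has two neighbours, C2 and an oxygen that carries no label, and a double bond joins it to each. In the aldehyde, C4 bears a trifluoromethyl group and one hydrogen, and a double bond joins it to O5. O5 has no other neighbour.

As drawn, from left to right, this step is a [2+2] cycloaddition of a ketene with a carbonyl compound to a beta-lactone.

Which atom of one molecule meets which atom of the other? C2 of the ketene meets C4 of the aldehyde, and C9 of the ketene meets O5. The new bonds are C2-C4 and C9-O5, so two bonds form. No bond breaks as drawn, and no atom leaves either molecule.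

What becomes of the double bonds at the reacting atoms? C2-C9 drops to a single bond. C4-O5 drops to a single bond as well. The double bond between C9 and its unlabelled oxygen stands in the product as it stands in the ketene.

Which groups take no part? The methyl group, the trifluoromethyl group with its three fluorines, and the hydrogens on C2 and C4 undergo no bond change as drawn.

What is new in the product `C[C@H:2]1[C:9](=O)[O:5][C@H:4]1C(F)(F)F`? It holds a ring of four atoms, C2, C9, O5 and C4, with an ester group inside the ring. The methyl and trifluoromethyl groups now stand on neighbouring ring carbons, and C2 and C4 are both drawn as stereocentres.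

Geometries from B3LYP-D3(BJ)/def2-SVP; on them electronic energies in the gas phase, barriers from the separated molecules.

20.8 kcal/mol at B3LYP/def2-SVP, 15.4 kcal/mol at B3LYP-D3(BJ)/def2-SVP: this step's barrier moves by -5.4 kcal/mol between the two.

Among the 357 steps of its class computed alike the median move is -5.8 kcal/mol; between -7.6 kcal/mol and -4.4 kcal/mol lie eight of ten: this step lies inside that span.

The barrier at B3LYP/def2-SVP with the class's median added came within 1.8 kcal/mol of the barrier at B3LYP-D3(BJ)/def2-SVP in eight of ten or more of these steps: allow for as much on a next step of the class.

For this step the sum is 15.0 kcal/mol and the barrier at B3LYP-D3(BJ)/def2-SVP 15.4 kcal/mol: 0.4 kcal/mol apart, within the allowance.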